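Reading the drawing first: `CC[N+:3](=[CH2:7])[O-:6].c1coc(C[C:5]#[CH:9])n1>>CC[N:3]1[CH2:7][CH:9]=[C:5](Cc2ncco2)[O:6]1`. The left molecule is a nitrone. N3 carries an ethyl group and a formal plus charge, a double bond to C7 and a single bond to O6, which carries the formal minus charge. C7 is a bare methylene end with two hydrogens and no other group. The right molecule is a terminal alkyne. C9 is its end carbon with one hydrogen; C5, the triple-bonded neighbour, carries a methylene linker that runs to an oxazole ring and lands on the ring carbon between the ring oxygen and the ring nitrogen. The two molecules join at both ends of the alkyne: C7-C9 forms between the methylene end of the nitrone and the end carbon of the alkyne, and O6-C5 forms between the oxygen and the substituted alkyne carbon. In the same step C7-N3 drops to a single bond and C9-C5 drops to a double bond. The product is neutral and holds a new ring of five atoms. O6 now bears N3 and C5, C9 bears C7 and its hydrogen, and N3 is uncharged.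

The numbers of 55 reactions of our own computing, each, as drawn, a 1,3-dipolar cycloaddition of a nitrone to an alkyne, stand together on a card (a summary in numbers, counted over reactions of one class) of this reaction's class; without exception they pair a nitrone with a terminal alkyne; where a reaction has more than one path, the card counts the one that bonds the substituted carbon of the alkyne to the oxygen end of the dipole. The setting: electronic energy, ωB97M-V/def2-TZVP//B3LYP-D3(BJ)/def2-SVP, the gas phase; a barrier is measured from the separated molecules. The barriers on the card centre on a median of 10.6 kcal/mol and, for eight of ten, stay between 8.0 kcal/mol and 12.7 kcal/mol. On its own members, one left out at a time, the card's estimate errs by 1.5 kcal/mol on the mean and stays within two kcal/mol for 67% of them. This reaction's own estimate, made without it, is 10.5 kcal/mol. 11.5 kcal/mol is the barrier from this reaction's own calculation. Against the card's middle eight tenths this barrier lies inside the span. The estimate stands 1.0 kcal/mol too low, which is smaller than the 1.5 kcal/mol that the card errs by on the mean. At the saddle point, in eight of ten of the card's reactions C7-C9 measures between 2.13 Å and 2.20 Å; the card's estimate is 2.16 Å, the calculated length 2.17 Å; in eight of ten of the card's reactions O6-C5 measures between 2.07 Å and 2.24 Å; the card's estimate is 2.16 Å, the calculated length 2.14 Å.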